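`FC(F)(F)[C:6](/[CH:9]=[CH:3]\[CH:8]=[CH2:7])=[O:1]`

C7-O1 is the one bond that has to be made, and none has to be broken, in the reaction `FC(F)(F)[C:6](/[CH:9]=[CH:3]\[CH:8]=[CH2:7])=[O:1]>>FC(F)(F)[C:6]1=[CH:9][CH:3]=[CH:8][CH2:7][O:1]1`. The step drawn here, read from left to right, is a 6 pi electrocyclic ring closure.

What is the reactant? It is an open-chain trifluoromethyl ketone. The carbonyl carbon C6 carries the trifluoromethyl group and is double-bonded to O1. Its remaining bond runs to C9, one end of an unbranched chain of four carbons: C9, C3, C8 and C7. That chain holds two carbon-carbon double bonds, C3-C9 and C7-C8, joined through the single bond C8-C3. C9, C3 and C8 each bear one hydrogen, and C7 is a methylene end with two hydrogens.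

How is the chain arranged as drawn? The C3-C9 double bond is cis: C6 on C9 and C8 on C3 are drawn on the same side of it. O1 and C7 are the two ends of the unbroken row of six atoms O1, C6, C9, C3, C8 and C7.

Which bonds change their order? Three double bonds of the reactant are affected. C6-O1 drops to a single bond. C3-C9 drops to a single bond. C7-C8 drops to a single bond. In the same step, C9-C6 rises to a double bond, and C8-C3 rises to a double bond.

What is new in the product? It is `FC(F)(F)[C:6]1=[CH:9][CH:3]=[CH:8][CH2:7][O:1]1`, a six-membered ring closed by the new bond C7-O1, with O1 now a ring oxygen bonded to two carbons. The trifluoromethyl group stays on C6, and C7 remains a methylene carbon.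

Counted from the reactant at its lowest located minimum: electronic energies, gas phase, geometries from B3LYP-D3(BJ)/def2-SVP throughout. 20.7 kcal/mol at B3LYP-D3(BJ)/def2-SVP, 21.2 kcal/mol at B3LYP-D3(BJ)/def2-TZVP: this step's barrier moves by +0.5 kcal/mol between the two. That move has a median of +0.6 kcal/mol in its class (171 steps computed alike) and runs from +0.1 kcal/mol to +1.0 kcal/mol in eight of ten: this step lies inside that span. A next step of this class computed alike: its barrier at B3LYP-D3(BJ)/def2-SVP plus the class's median, give or take 0.5 kcal/mol, is what to expect at B3LYP-D3(BJ)/def2-TZVP: it held in eight of ten or more of these steps. Held against this step: the sum, 21.3 kcal/mol, lies 0.1 kcal/mol from the barrier at B3LYP-D3(BJ)/def2-TZVP, 21.2 kcal/mol: inside the allowance.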